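`C[C:1]1=[C:9](c2cccnc2)[CH2:4][C:2](=[O:8])[CH2:3]1`

Notes to self: a ring ketone losing carbon monoxide. C2 is the carbonyl carbon, double-bonded to O8, and it has a methylene on each side, C3 and C4. Next along the ring, C3 is joined to C1, which carries a methyl group, and C4 is joined to C9, which carries a pyridine ring. That pyridine is attached through a carbon with one ring carbon between it and the ring nitrogen on the shorter way round. C1 and C9 share the ring's one carbon-carbon double bond. The ring runs C1, C9, C4, C2, C3 and back to C1, so it is five-membered, with C2 two bonds from each of C1 and C9.

The reaction as drawn: `C[C:1]1=[C:9](c2cccnc2)[CH2:4][C:2](=[O:8])[CH2:3]1>>C[C:1]([C:9](c1cccnc1)=[CH2:4])=[CH2:3].[C-:2]#[O+:8]`. One molecule goes in, two come out. Read the two sides against each other. On the right, C2 and O8 have left as carbon monoxide, so both ring bonds at C2 are gone: C4-C2 and C3-C2 break. C3 and C4 end up as methylene ends of the open chain. C4-C9 rises to a double bond, C1-C3 rises to a double bond, and C9-C1 drops to a single bond. The product is a diene, four carbons in a row, C3, C1, C9, C4, with the methyl group on C1 and the pyridine ring on C9. Every carbon-carbon bond in the diene was already there in the ring, so no new link between two atoms appears anywhere. The step removes two links and redistributes the rest. How high is the saddle point that takes this ring apart?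

No structure was relaxed in a solvent: each number there rests on single points at the gas-phase geometries and is set against the gas phase; energies are electronic, at B3LYP-D3(BJ)/def2-SVP, the barrier counted from the minimum at the reactant end of the path; 0.5 kcal/mol or less counts as about the same. In the calculation, taking C2 and O8 out of the ring comes with a barrier of 56.1 kcal/mol in the gas phase. The methyl group on C1 and the pyridine ring on C9 stay in place on both sides of the arrow. In the conductor-like model acetonitrile raises the barrier by 2.5 kcal/mol and toluene raises it by 1.4 kcal/mol. In SMD acetonitrile raises the barrier by 4.6 kcal/mol and toluene raises it by 3.6 kcal/mol. O8 is bonded to C2 alone on both sides of the arrow. The two continuum models part most for toluene: SMD gives a barrier 2.2 kcal/mol higher than the conductor-like model. By charge is meant the IAO charge. The labelled atoms are the ring atoms C1, C2, C3, C4 and C9 plus the oxygen O8, and the bonds that change at them are C4-C2 and C3-C2, which break, C4-C9 and C1-C3, which rise to double bonds, C9-C1, which drops to a single bond, and C2-O8, drawn double on the left and triple on the right. At the transition state the labelled atoms bear 0.42 e less charge, signs aside, than at the reactant end of the path. In every 100 steps computed alike whose labelled atoms bear over 0.10 e less charge, signs aside, at the transition state, acetonitrile in the conductor-like model lowers the barrier in 31, raises it in 32 and leaves it about the same in 37: this step belongs to the 32 with the higher barrier; in SMD acetonitrile raises this step's barrier.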